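Which bonds must you make and break, label by label, in `CC1(C)C[CH:3]=[N+:8]([O-:4])[C:7]1=O>>CC1(C)C[CH:3]=[N:8][O:4][C:7]1=O`? What changes in this step is this: a carbon-oxygen bond forms and a carbon-nitrogen bond breaks; the class of this step holds steps that start from one molecule, taken from a public data set and computed anew, that share one pattern of such changes with it. The sorting looks at the changing bonds and at which of them share an atom, at nothing beyond in the molecule; the members hold up to 10 non-hydrogen atoms. You make C7-O4 and you break C7-N8. What is the reactant? It is a five-membered ring containing nitrogen, drawn as a cyclic nitrone: N8 carries a formal positive charge, a double bond to C3 and a single bond to O4, and O4 carries the formal negative charge. Where does C7 sit? It is the carbonyl carbon bonded to N8, with its own doubly bonded oxygen, and its other ring neighbour is the carbon bearing two methyl groups. C3 bears one hydrogen and is bonded to the ring's methylene carbon. O4 stands outside the ring, one bond from N8 and two bonds from C7. At the saddle point, C7, O4 and N8 form a three-membered ring, and C3 lies outside it. What is new in the product? It has a six-membered ring, with O4 as a ring member between N8 and C7. The formal charges are gone, C7 is now an ester carbonyl carbon, and N8 bears C3 and O4 alone. Electronic energies in the gas phase, barriers from the minimum at the reactant end of the path; both levels on geometries from B3LYP-D3(BJ)/def2-SVP. From B3LYP-D3(BJ)/def2-SVP to ωB97M-V/def2-TZVP this step's barrier goes from 72.9 kcal/mol to 71.8 kcal/mol: by -1.1 kcal/mol. The 145 steps of its class computed alike show +0.6 kcal/mol in the median for that change, eight of ten between -2.4 kcal/mol and +2.8 kcal/mol: this step lies inside that span. The allowance, 3.0 kcal/mol, is larger than the class's median move, +0.6 kcal/mol: on a next step of this class computed alike expect the barrier at ωB97M-V/def2-TZVP within 3.0 kcal/mol of the barrier at B3LYP-D3(BJ)/def2-SVP with the median added, as in eight of ten or more of these steps; on a single step the median may bring the sum nearer or take it further off. Taken as it is, this step's barrier at B3LYP-D3(BJ)/def2-SVP misses the one at ωB97M-V/def2-TZVP by 1.1 kcal/mol; the class's median added gives a sum of 73.5 kcal/mol, 1.7 kcal/mol away: within the allowance; here the barrier at B3LYP-D3(BJ)/def2-SVP taken as it is lies nearer than the sum. This step is itself among the 145 steps counted.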